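`COc1ccc([C:5](=[O:7])/[CH:4]=[CH:3]\[O:1][C:8](C)=O)cc1>>COc1ccc(/[C:5]([O:7][C:8](C)=O)=[CH:4]/[CH:3]=[O:1])cc1`

`C[C:8](=O)[O:1]/[CH:3]=[CH:4]\[C:5](c1ccccn1)=[O:7]>>C[C:8](=O)[O:7]/[C:5](c1ccccn1)=[CH:4]\[CH:3]=[O:1]`

Taken from left to right as drawn, the one reaction is a 1,5-shift of an acyl group between the two oxygens of an enol ester of a 1,3-dicarbonyl compound and so is the other.

Both reactions share one chain of atoms, O1, C3, C4, C5 and O7, and one acetyl group, whose carbonyl carbon is C8. On the left-hand side of the 4-methoxyphenyl member and of the 2-pyridyl member alike, the acetyl group stands on O1, which is attached to the alkene carbon C3, and C5 is a ketone carbon. On each right-hand side, the acetyl group stands on O7, which is attached to the alkene carbon C5, and C3 is an aldehyde carbon. The right-hand side of both members has the new bond O7-C8, and O1-C8 is lost. C5-C4 rises to a double bond, and C3-O1 rises to a double bond. O7-C5 drops to a single bond, and C4-C3 drops to a single bond. The one group that is changed is the ring on C5: a 4-methoxyphenyl group in the 4-methoxyphenyl member, a 2-pyridyl group in the 2-pyridyl member. On both sides of each reaction, this ring is bonded directly to C5, one of the atoms whose bonds change. Further off, the methoxy group of the 4-methoxyphenyl group stands on the ring carbon opposite the one attached to C5. In the 2-pyridyl group, the ring nitrogen stands next to the ring carbon attached to C5.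

Which member has the lower, that is the more negative, reaction energy is said only for differences above 1.0 kcal/mol; the structures of reactants and products were optimised once, at B3LYP-D3(BJ)/def2-SVP, and their harmonic frequencies come from that level too; a reaction energy is, for both members, the difference between the reactant and the product, each at its lowest located minimum, left-hand side subtracted from right-hand side; the reaction energies compared come from the single level B3LYP-D3(BJ)/def2-SVP, for the gas phase; in the zero-point-corrected energy each molecule's electronic energy is raised by the zero-point energy of its harmonic vibrations. The 4-methoxyphenyl member has a reaction energy of 0.8 kcal/mol in electronic energy, the 2-pyridyl member one of 2.0 kcal/mol; the difference comes to 1.2 kcal/mol, and the lower value belongs to the 4-methoxyphenyl member. For the reaction energy in the zero-point-corrected energy the calculation returns 0.5 kcal/mol for the 4-methoxyphenyl member and 1.5 kcal/mol for the 2-pyridyl member, 1.0 kcal/mol from each other: no lower member is named. On paper, the 2-pyridyl member's reaction forwards and the 4-methoxyphenyl member's backwards add up to an exchange, whose energy is the 2-pyridyl member's reaction energy less the 4-methoxyphenyl member's. The step from electronic energy to the zero-point-corrected energy changes the reaction energy of the 4-methoxyphenyl member by -0.3 kcal/mol and that of the 2-pyridyl member by -0.5 kcal/mol; the difference was +1.2 kcal/mol and becomes +1.0 kcal/mol: a change of 0.2 kcal/mol. Within the class (294 counted pairs from 224 reactions), the median shift of a reaction energy is 0.3 kcal/mol in size, the median change of a difference 0.1 kcal/mol; eight in ten differences change by 0.3 kcal/mol or less; of 76 pairs with a lower member in electronic energy, that member is still the lower in the zero-point-corrected energy in 69, the other one in none, and the call is too close in 7; this pair was itself counted. If a further pair from the class is to be judged, no correction is applied: the difference in electronic energy is taken over in the zero-point-corrected energy, and eight times out of ten that misses by 0.3 kcal/mol or less; the ranking is kept in 69 of 76 ranked pairs; for a single reaction energy the median shift is 0.3 kcal/mol, two times the difference's 0.1 kcal/mol or more; agreement between the two settings is counted; the accuracy of the harmonic treatment is a separate matter. In this pair the difference changes by 0.2 kcal/mol, within the rule's 0.3 kcal/mol; in electronic energy the lower reaction energy belongs to the 4-methoxyphenyl member; in the zero-point-corrected energy the call is too close.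

How often such an estimate holds was counted on some computed cases of the class; for further cases it may hold less often.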